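Let us begin with what the forecaster could see: the structures, the bonds that change, the level and the medium. It could see no number from the calculation. The step as drawn goes up on the board: `CO/[CH:1]=[CH:5]/[CH:8]=[CH2:7].CCOC(=O)[C:4]#[C:9]C(F)(F)F>>CCOC(=O)[C:4]1=[C:9](C(F)(F)F)[C@@H:1](OC)[CH:5]=[CH:8][CH2:7]1`. As drawn, from left to right, this step is a Diels-Alder reaction with an alkyne as the dienophile. Turning an acyl group about its bond to the alkyne carbon can give more than one saddle point, and only one of them is given here, so its barrier is not shown to be the lowest; in a check of twelve reactions of ester and ketone alkynes (b3lyp-d3bj with def2-svp, three starts each, one group turned) two or three were found, the next about as high as the lowest on ten. Partner A is `[CH2:7]=[CH:8]/[CH:5]=[CH:1]/OC`, which bears C1, C5, C7 and C8, and partner B is `CCOC(=O)[C:4]#[C:9]C(F)(F)F`, which bears C4 and C9.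

We read the drawing together. C1 carries the methoxy group, C4 the ester group and C9 the trifluoromethyl group. C7-C4 and C1-C9 are the new bonds, and the product holds a ring of six carbons. C7-C8 drops to a single bond, C5-C1 drops to a single bond, and C8-C5 rises to a double bond. The triple bond C4-C9 ends as a double bond.

The forecaster reasoned that the two groups on the alkyne would make partner B a strong acceptor. It reasoned that the methoxy group would make partner A a good donor, and that the barrier should be moderate for such a pair. The forecaster argued that the oxygen on C1 would push electron density toward C7, so that C7 would want to bond to C9. The forecaster judged that the drawn pairing of C7 with C4 would carry a penalty, and it expected the loss of translational and rotational freedom to add to the free energy barrier.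

On the forming bonds, the forecaster reasoned that the nucleophilic C7 would make C7-C4 the shorter one, and that C1-C9 would stay long. The forecaster assumed that an alkyne partner would give a rather open transition state, with the alkyne only slightly bent. It concluded that the transition state would be central, roughly midway between reactants and product in bond order.

Now we turn to the calculation. Its saddle point has a single imaginary frequency of 324i cm-1, and along the path the bonds change in one stage. The reacting atoms there form a ring of six.

How long are the forming bonds? The optimised structure has a C7-C4 distance of 2.24 Å at the transition state. The forecast of 2.15 Å for C7-C4 came out 0.09 Å too short, which counts as a hit. The other forming bond appears as a C1-C9 distance of 2.40 Å. The forecast of 2.55 Å for C1-C9 came out 0.15 Å too long, which counts as a hit. For scale, the path closes with a C7-C4 distance of 1.50 Å at the product end of the path and a C1-C9 distance of 1.52 Å.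

Next comes the question of progress, and by bond order is meant the Wiberg bond order in the IAO basis, by charge the IAO charge, at B3LYP-D3(BJ)/def2-SVP. The saddle point has C7-C4 with a bond order of 0.29 at the transition state and C1-C9 with a bond order of 0.22. C7-C4 stands at 29% of its change in bond order, and C1-C9 stands at 23% of its change in bond order. On average the two forming bonds stand at 26% of their change in bond order, with a synchronicity of 0.88 at the transition state. The blind forecast that the transition state would be central does not hold: the saddle point is early.

The remaining bonds of the ring belong on the board as well. Within partner A we write C8-C5 with a bond order of 1.34 at the transition state, C7-C8 with a bond order of 1.55 and C5-C1 with a bond order of 1.46. The alkyne carbons show C4-C9 with a bond order of 2.41.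

Energies come next, and here the level is ωB97M-V/def2-TZVP//B3LYP-D3(BJ)/def2-SVP in the gas phase, energies are told in free energy (low modes after Grimme, 1 atm) and a barrier is measured from the separated molecules, save where something else is named. Among the frontier orbitals, the gap from the HOMO of partner B to the LUMO of partner A at B3LYP-D3(BJ)/def2-SVP, 7.8 eV, is larger than the gap from the HOMO of partner A to the LUMO of partner B at B3LYP-D3(BJ)/def2-SVP, 3.7 eV. As for the charge on each partner, partner A has given up 0.21 e of charge at the transition state, and partner B has taken up 0.21 e of charge at the transition state.

What does it take to bend the two partners into their shapes at the saddle point, and what comes back? The 13.0 kcal/mol of electronic energy to distort partner A, the 14.5 kcal/mol of electronic energy to distort partner B and the electronic interaction energy of -20.2 kcal/mol between them add up to the barrier of 7.3 kcal/mol in electronic energy above the separated molecules at B3LYP-D3(BJ)/def2-SVP in the gas phase. Of the two partners, the electronic distortion energy of partner A at B3LYP-D3(BJ)/def2-SVP in the gas phase, 13.0 kcal/mol, is smaller than that of partner B, 14.5 kcal/mol.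

Two free energies remain for us to write down. The whole step carries a reaction energy that comes to -47.2 kcal/mol between the separate, relaxed molecules of the two sides, in free energy (low modes after Grimme, 1 atm) at ωB97M-V/def2-TZVP//B3LYP-D3(BJ)/def2-SVP in the gas phase. In the calculation the climb comes out as a barrier of 29.6 kcal/mol above the separated molecules, in free energy (low modes after Grimme, 1 atm) at ωB97M-V/def2-TZVP//B3LYP-D3(BJ)/def2-SVP in the gas phase. The blind forecast of 27.0 kcal/mol for the barrier in free energy (low modes after Grimme, 1 atm) above the separated molecules at ωB97M-V/def2-TZVP//B3LYP-D3(BJ)/def2-SVP in the gas phase came out 2.6 kcal/mol too low.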